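The step as drawn is `COC[C@H]1[C@H](C(=O)OC)[C@H:5]2[CH:6]=[CH:2][C@@H:7]1[C:1](=O)[O:3]2>>O=[C:1]=[O:3].COC[C@H]1[C@H](C(=O)OC)[CH:5]=[CH:6][CH:2]=[CH:7]1`. As drawn, from left to right, this step is a retro-Diels-Alder loss of carbon dioxide from the bicyclic adduct of a 2-pyrone and an alkene.

The reactant `COC[C@H]1[C@H](C(=O)OC)[C@H:5]2[CH:6]=[CH:2][C@@H:7]1[C:1](=O)[O:3]2` has two bridgehead carbons, C5 and C7, each bearing one hydrogen, and three bridges of two atoms each run between them, which gives three six-membered rings. One bridge is the alkene unit, C6 and C2, joined by a double bond and each bearing one hydrogen. Another is the cyclic ester: C5 carries the ring oxygen O3, O3 is bonded to the carbonyl carbon C1, and C1 is bonded to C7. C1 also carries the carbonyl oxygen outside the ring, and that bond stands on neither side as a bond that changes. The remaining bridge consists of two saturated carbons, each with one hydrogen. The one joined to C5 carries a methyl ester group, and the one joined to C7 carries a methoxymethyl group. These two groups therefore sit next to the bridgeheads, on atoms outside the set of reacting atoms, and the drawing shows four stereocentres in all.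

Two bonds break, and both belong to the cyclic ester bridge: C7-C1 breaks and C5-O3 breaks. O3-C1 rises to a double bond, which turns C1 and its two oxygens into carbon dioxide, `O=C=O`. In the carbon framework, C7-C2 rises to a double bond, C6-C5 rises to a double bond, and C2-C6 drops to a single bond. What is new in `COC[C@@H]1[CH:7]=[CH:2][CH:6]=[CH:5][C@H]1C(=O)OC` is a conjugated diene within the six-membered carbon ring, in which C5 and C7 now each bear one hydrogen and two ring bonds, one of them double.

In this class one molecule passes through the saddle point; level, geometries and harmonic frequencies: B3LYP-D3(BJ)/def2-SVP, gas phase; both barriers count from the reactant at its lowest located minimum. Zero-point energy is what a molecule's vibrations keep at absolute zero; a barrier takes in its change from starting point to saddle point. 30.8 kcal/mol in electronic energy, 27.9 kcal/mol with zero-point energy: a correction of -2.9 kcal/mol. In the 59 reactions counted for this class the median correction is -2.7 kcal/mol, four in five from -2.8 kcal/mol to -2.5 kcal/mol. For a further reaction of the class: its electronic barrier less 2.7 kcal/mol, margin 0.2 kcal/mol: enough in at least four of five counted reactions. Here: 30.8 kcal/mol less 2.7 kcal/mol leaves 28.1 kcal/mol, against 27.9 kcal/mol computed: 0.2 kcal/mol apart, inside the margin.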